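What is on the page before anyone reasons? The step as drawn: `[H]/N=C(\NCCC[C@H](NC(=O)c1ccc(cc1)-[c:3]1[n:6][n:2][c:8](C)[n:11][n:10]1)C(O)=O)NCCC(N)=O.[CH:4]1CC[CH:9]=1>>[N:2]1=[N:6][C@:3]2([C@H:4]3CC[C@H:9]3[C@:8]1(C)[N:11]=[N:10]2)c1ccc(cc1)C(=O)N[C@H](C(=O)O)CCCN/C(=N\[H])NCCC(N)=O`. The forecaster thought of the substrate's ring as an electron-poor four-atom diene reacting through C3 and C8. As drawn, the step is a cycloaddition of an alkene to a tetrazine, as far as the bicycle that still holds nitrogen.

What can be read off with certainty? In the substrate C3 carries the aryl group and C8 the methyl group. C4 and C9 are the two alkene carbons of the cyclobutene. The bonds that must form are C3-C4 and C8-C9. The forecaster was given the structures, the bonds that change, the method and the questions, but no number.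

What would fix the height of the barrier? The forecaster reasoned that the small ring would make the alkene somewhat more reactive than an ordinary cis alkene. It thought the methyl group would act as a weak donor and slightly raise the acceptor orbital. It expected the aryl group with its amide to be mildly accepting. The forecaster judged the tetrazine moderately reactive. From these points the forecaster inferred a figure for the barrier.

What would decide the two new bonds? The forecaster reasoned that the symmetric alkene would leave any difference to the tetrazine. It thought donation from the methyl group would make C8 slightly less electrophilic. It expected C3 to have a somewhat larger acceptor coefficient (mistakenly, as an accepting group on C3 would put the larger one on the far carbon, C8) and to delocalise developing charge into the ring. It therefore expected C3-C4 to be slightly shorter than C8-C9. It expected that difference to be small.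

Now the test, and the test needs a stated basis. Both energies and geometries stem from a neural network potential, OrbMol v2. The potential imitates ωB97M-V with def2-TZVPD. A small network trained on like steps at the potential's target DFT level corrected both geometries and energies. Throughout, counting starts at the partners' complex, in gas-phase electronic energy.

How high is the barrier that the two reactants must clear? The calculation puts the step at a 16.3 kcal/mol barrier. The blind guess of 18.0 kcal/mol for the barrier proved 1.7 kcal/mol too high. And what does the step release? Its energy balance comes to a -21.9 kcal/mol reaction energy, from start to end of the path. The barrier counts from one arrangement and conformer of the partners, and a lower one is not ruled out.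

Bonds come next, and a measure has to be fixed first: GFN2-xTB supplied the Wiberg bond orders and the charges. How far have the new bonds come at the transition state? The transition state carries a bond order of 0.28 for C3-C4 in the transition structure and a bond order of 0.31 for C8-C9. What of the bonds that were there in the reactants? The alkene bond shows a bond order of 1.52 for C4-C9 in the transition structure. Around C3 the ring has a bond order of 1.22 for N10-C3 and a bond order of 1.24 for C3-N6. Around C8 it has a bond order of 1.22 for C8-N11 and a bond order of 1.23 for C8-N2. The ring's two nitrogen-nitrogen bonds carry a bond order of 1.55 for N11-N10 and a bond order of 1.54 for N6-N2.

Lengths need a yardstick. The product has C3-C4 of length 1.55 Å in the path's last minimum and C8-C9 at 1.54 Å at the path's end.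

How far apart are the same carbons at the saddle point? The computed structure has C3-C4 of length 2.17 Å at the transition state. The guess of 2.18 Å for C3-C4 proved 0.01 Å too long. Then the other new bond: the saddle point shows a C8-C9 distance of 2.11 Å at the saddle point. The guess of 2.24 Å for C8-C9 was 0.13 Å too long. The guess that C3-C4 would be shorter than C8-C9 did not hold.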